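`C/[N+:7]([CH2-:9])=[CH:8]/C.CC[C:5]#[C:4]C`

How far is the barrier of this step corrected, and what margin do I keep on a further step of its class?

Let us start with the ring of atoms in which the bonds change: at the saddle point it holds five atoms, C4, C5, C8, N7 and C9, and they come from this reaction: `C/[N+:7]([CH2-:9])=[CH:8]/C.CC[C:5]#[C:4]C>>CC[C:5]1=[C:4](C)[C@@H:8](C)[N:7](C)[CH2:9]1`.

The step drawn here, read from left to right, is a 1,3-dipolar cycloaddition of an azomethine ylide to an alkyne.

The ylide is `[CH2-:9]/[N+:7](C)=[CH:8]\C`. Its nitrogen, N7, carries the formal positive charge and a methyl group. N7 is double-bonded to C8, which bears one hydrogen and a methyl group, and singly bonded to C9, a methylene end with the formal negative charge. The alkyne, `C[C:4]#[C:5]CC`, has its triple bond between C4, which bears a methyl group, and C5, which bears an ethyl group.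

Two bonds form: C8-C4 joins the methyl-bearing carbon of the ylide to the methyl-bearing carbon of the alkyne, and C9-C5 joins the methylene end to the ethyl-bearing carbon. C8-N7 drops to a single bond, and C4-C5 drops to a double bond.

The product, `CC[C:5]1=[C:4](C)[C@@H:8](C)[N:7](C)[CH2:9]1`, has a new five-membered ring and no formal charges, and C8 is now a stereocentre.

One level throughout, B3LYP-D3(BJ)/def2-SVP, gas phase, geometries and harmonic frequencies included; in this class two molecules meet at the saddle point; each barrier is taken from the separated molecules.

Vibrations keep half a quantum each even at absolute zero: the zero-point energy; its change on the way to the saddle point goes into the barrier.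

The correction of +1.9 kcal/mol carries this step's electronic barrier, 2.1 kcal/mol, to the barrier with zero-point energy, 4.0 kcal/mol.

Four in five of 209 counted steps of the class show a correction from +0.7 kcal/mol to +1.6 kcal/mol, median +1.2 kcal/mol; this step's correction lies over that range.

With only the electronic barrier of a further step in hand: add 1.2 kcal/mol, keep 0.5 kcal/mol as margin; at least four of five counted steps lay inside.

Checked on this step itself: 3.3 kcal/mol from the rule, 4.0 kcal/mol from the calculation, a distance of 0.7 kcal/mol, outside the margin.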